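`FC(F)(F)[C:2]([CH:9]=[CH2:7])=[CH2:4].C[C:1](C=O)=[CH2:3]`

Notes to self, for later. Start with the drawing. C2 carries the trifluoromethyl group, and it is bonded to both the methylene end C4 and the vinyl carbon C9. On the other molecule, C1 carries a methyl group and a formyl group, and its double bond runs to the methylene end C3. C4, C7 and C3 are plain methylene ends, and C9 bears one hydrogen.

The reaction as drawn: `FC(F)(F)[C:2]([CH:9]=[CH2:7])=[CH2:4].C[C:1](C=O)=[CH2:3]>>C[C@@:1]1(C=O)[CH2:4][C:2](C(F)(F)F)=[CH:9][CH2:7][CH2:3]1`.

The step drawn here, read from left to right, is a Diels-Alder reaction.

Reading the two sides, C7-C3 forms and C4-C1 forms. C9-C2 rises to a double bond, while C7-C9, C2-C4 and C3-C1 each drop to a single bond. The product has a six-membered ring in which C1 still carries its methyl and formyl groups and C2 still carries the trifluoromethyl group.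

The saddle point and the minima on both sides were optimised at B3LYP-D3(BJ)/def2-SVP, and every other level here is a single point on those geometries. At the saddle point the reacting atoms form a ring of six atoms; the transition state is endo, with formyl as the reference group, and s-cis.

What is open: how high is the barrier for this saddle point, what do other basis sets and other functionals give for it, and how large is each shift? Convention for these notes: energies are given in electronic energy at B3LYP-D3(BJ)/def2-SVP in the gas phase and a barrier is counted from the separated molecules, unless something else is named. The reference number for this step is an 11.0 kcal/mol barrier at B3LYP-D3(BJ)/def2-SVP in the gas phase, in electronic energy, above the separated molecules.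

Basis sets next, one after another. The single point with the second basis set yields a 10.8 kcal/mol barrier at B3LYP-D3(BJ)/6-31G(d)//B3LYP-D3(BJ)/def2-SVP in the gas phase, in electronic energy, above the separated molecules. The third basis set brings a 15.5 kcal/mol barrier at B3LYP-D3(BJ)/def2-TZVP//B3LYP-D3(BJ)/def2-SVP in the gas phase, in electronic energy, above the separated molecules.

Now the functionals. A second functional comes to a 9.4 kcal/mol barrier at PBE0-D3(BJ)/def2-SVP//B3LYP-D3(BJ)/def2-SVP in the gas phase, in electronic energy, above the separated molecules. A third one comes to a 15.1 kcal/mol barrier at ωB97X-D/def2-SVP//B3LYP-D3(BJ)/def2-SVP in the gas phase, in electronic energy, above the separated molecules.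

What about the far end of the step, product against reactants? The reference value here is a reaction energy of -45.7 kcal/mol at B3LYP-D3(BJ)/def2-SVP in the gas phase, in electronic energy, between the separate, relaxed molecules of the two sides. The second basis set yields a reaction energy of -45.1 kcal/mol at B3LYP-D3(BJ)/6-31G(d)//B3LYP-D3(BJ)/def2-SVP in the gas phase, in electronic energy, between the separate, relaxed molecules of the two sides. With the third basis set the calculation has a reaction energy of -37.9 kcal/mol at B3LYP-D3(BJ)/def2-TZVP//B3LYP-D3(BJ)/def2-SVP in the gas phase, in electronic energy, between the separate, relaxed molecules of the two sides. The second functional brings a reaction energy of -56.1 kcal/mol at PBE0-D3(BJ)/def2-SVP//B3LYP-D3(BJ)/def2-SVP in the gas phase, in electronic energy, between the separate, relaxed molecules of the two sides. The third functional brings a reaction energy of -53.9 kcal/mol at ωB97X-D/def2-SVP//B3LYP-D3(BJ)/def2-SVP in the gas phase, in electronic energy, between the separate, relaxed molecules of the two sides.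

Back to the barrier: how large is each shift against the level of the geometry, and which way does it run? From B3LYP-D3(BJ)/def2-SVP to B3LYP-D3(BJ)/6-31G(d)//B3LYP-D3(BJ)/def2-SVP the barrier, counted from the separated molecules, moves by 0.2 kcal/mol: the two values count as about the same; both barriers are in electronic energy in the gas phase. For the next basis set, from B3LYP-D3(BJ)/def2-SVP to B3LYP-D3(BJ)/def2-TZVP//B3LYP-D3(BJ)/def2-SVP the barrier, counted from the separated molecules, rises by 4.5 kcal/mol; both barriers are in electronic energy in the gas phase. Turning to the second functional, from B3LYP-D3(BJ)/def2-SVP to PBE0-D3(BJ)/def2-SVP//B3LYP-D3(BJ)/def2-SVP the barrier, counted from the separated molecules, falls by 1.6 kcal/mol; both barriers are in electronic energy in the gas phase. And for the third functional, from B3LYP-D3(BJ)/def2-SVP to ωB97X-D/def2-SVP//B3LYP-D3(BJ)/def2-SVP the barrier, counted from the separated molecules, rises by 4.1 kcal/mol; both barriers are in electronic energy in the gas phase. Outside that comparison, ωB97M-V/def2-TZVP, which benchmarks usually find more accurate, gives this step a barrier of 18.4 kcal/mol and a reaction energy of -47.0 kcal/mol on the same geometries.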